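`Cl[C:6]#[N+:8][N-:2]c1ccccc1.C[C:5]#[C:7]CO`

Two bonds to make, C6-C7 and N2-C5, and none to break outright, in this reaction: `Cl[C:6]#[N+:8][N-:2]c1ccccc1.C[C:5]#[C:7]CO>>C[c:5]1[n:2](-c2ccccc2)[n:8][c:6](Cl)[c:7]1CO`. As drawn, from left to right, this step is a 1,3-dipolar cycloaddition of a nitrile imine to an alkyne.

Left side, piece by piece. The nitrile imine, `Cl[C:6]#[N+:8][N-:2]c1ccccc1`, offers an open chain of three atoms: C6, N8 and N2. C6 carries the chlorine and has a triple bond to N8. N8 has a formal positive charge, and its only neighbours are C6 and N2. N2 has a formal negative charge and carries the phenyl ring. Note to self: both charges sit on neighbouring nitrogens, joined by N8-N2. The alkyne, `C[C:5]#[C:7]CO`, offers two carbons, C5 and C7, joined by a triple bond. C5 carries a methyl group. C7 carries a hydroxymethyl group, a methylene with the hydroxyl on it. Neither alkyne carbon has a hydrogen.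

Right side. The product, `C[c:5]1[c:7](CO)[c:6](Cl)[n:8][n:2]1-c1ccccc1`, is a pyrazole, a single neutral molecule with no formal charges drawn. Its ring has five atoms, in this sequence: C5, N2, N8, C6, C7, and back to C5. Each new bond links one end of the three-atom chain to one alkyne carbon: C6 pairs with C7, N2 pairs with C5. The phenyl-bearing nitrogen is now bonded to the methyl-bearing carbon, and the chlorine-bearing carbon to the hydroxymethyl-bearing carbon. N8 is a ring nitrogen with no substituent. No triple bond remains on this side: C6-N8 and C7-C5 are both ring bonds of the pyrazole.

Reaction energies are differences between the separate, relaxed molecules of the two sides; electronic energies in the gas phase are used throughout; one set of geometries, optimised at B3LYP-D3(BJ)/def2-SVP, serves both levels.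

The reaction energy of this step is -113.1 kcal/mol at B3LYP-D3(BJ)/def2-SVP, -103.8 kcal/mol at B3LYP-D3(BJ)/def2-TZVP; that is a shift of +9.3 kcal/mol.

In this class, with 384 steps counted, the median shift is +8.7 kcal/mol, with eight of ten between +7.9 kcal/mol and +10.2 kcal/mol; among those counted, this step lies inside that span.

For a further step of this class, the class's rule gives its reaction energy at B3LYP-D3(BJ)/def2-TZVP as the one at B3LYP-D3(BJ)/def2-SVP plus 8.7 kcal/mol, with a margin of 1.5 kcal/mol, as far as that span reaches from the median; such a margin covers the move from one level to the other and says nothing of the error left at the second.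

This step by the rule: -113.1 kcal/mol plus 8.7 kcal/mol comes to -104.4 kcal/mol, where B3LYP-D3(BJ)/def2-TZVP gives -103.8 kcal/mol; the difference, 0.6 kcal/mol, is inside the margin. This step's reaction energy is better taken from ωB97M-V/def2-TZVP, which on the same geometries gives -116.2 kcal/mol.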